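Question: how high is the barrier for the addition of the formyl carbon-hydrogen bond of `N[CH:4]=O` across `[H]/[N:8]=[C:2](\C)[N:3]=[C:5]=C`, and what does the transition state look like?

The forecaster could see the two drawn reactants, the product `C=[C:5](/[N:3]=[C:2](/C)[NH2:8])[C:4](N)=O` and the list of bonds that change. It could see no energy, no length and no bond order. The drawn structures say this much: C4-C5 forms, N8-H4 forms and C4-H4 breaks, and the atoms C4, C5, N3, C2, N8 and H4 close a ring of six atoms at the transition state. For the names used below, partner A is `N[CH:4]=O`, which bears C4 and H4, and partner B is `[H]/[N:8]=[C:2](\C)[N:3]=[C:5]=C`, which bears C2, N3, C5 and N8.

From the structures the forecaster reasoned toward a barrier as follows. It thought that the central carbon of the cumulene should accept a carbon partner and that the imine nitrogen should accept the hydrogen. The forecaster argued that the formyl carbon-hydrogen bond would be hard to break and would give up its hydrogen reluctantly. It reasoned that the hydrogen would have to travel across the ring and that a linear cumulene with a short amidine arm should make the ring awkward to close. The forecaster concluded that the barrier should stand at a level that it thought usual for transfers of this kind.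

On geometry, the forecaster pictured the hydrogen midway between C4 and N8, and it expected C4-H4 to be stretched accordingly. It expected C4-C5 to be still long at that point. The forecaster judged the step to be energy-releasing but geometrically demanding, and it expected a transition state in the middle of the path.

Now the calculation, beginning with geometry. The saddle point shows C4-C5 at 2.23 Å and N8-H4 at 1.36 Å and C4-H4 at 1.35 Å at the transition state. For reference, the calculation gives C4-H4 measuring 1.12 Å at the reactant end of the path, and it gives C4-C5 measuring 1.52 Å at the product end of the path. The vibration that carries the system over the saddle has a single imaginary frequency of 1509i cm-1. Within that mode, N8-H4 makes up 50% of the stretching of the three forming and breaking bonds in the imaginary mode, and C4-C5 makes up 1% of the stretching of the three forming and breaking bonds in the imaginary mode.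

How far has each bond changed? Here charges are IAO charges and bond orders are Wiberg bond orders in the IAO basis, at B3LYP-D3(BJ)/def2-SVP. The calculation finds that C4-H4 has covered 48% of the way to its product bond order at the transition state and that N8-H4 has covered 44% of the way to its product bond order. For the carbon-carbon bond, C4-C5 has covered 26% of the way to its product bond order. Over the set, on average the three forming and breaking bonds stand at 39% of their change in bond order. As for the course of the reaction, the path runs in one stage.

The question of the height comes next, and what follows is electronic energy at ωB97M-V/def2-TZVP on geometries from B3LYP-D3(BJ)/def2-SVP in the gas phase wherever nothing else is named, with each barrier counted from the separated molecules. The calculation gives a barrier of 32.1 kcal/mol in electronic energy above the separated molecules at ωB97M-V/def2-TZVP//B3LYP-D3(BJ)/def2-SVP in the gas phase. A look at what each molecule pays is available at the level of the geometry: the 17.4 kcal/mol of electronic energy to distort partner A, the 20.1 kcal/mol of electronic energy to distort partner B and the electronic interaction energy of -13.6 kcal/mol between them add up to the barrier of 23.9 kcal/mol in electronic energy above the separated molecules at B3LYP-D3(BJ)/def2-SVP in the gas phase.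

The verdicts can be taken item by item. On the height: the blind forecast of 32.0 kcal/mol for the barrier in electronic energy above the separated molecules at ωB97M-V/def2-TZVP//B3LYP-D3(BJ)/def2-SVP in the gas phase came out 0.1 kcal/mol too low, which counts as a hit. On the breaking bond: the blind forecast of 1.35 Å for C4-H4 at the transition state came out exactly right, which counts as a hit. On the new carbon-carbon bond: the forecast of 2.05 Å for C4-C5 came out 0.18 Å too short. On the place of the saddle point along the path: the blind forecast that the transition state would be central does not hold: the saddle point is early.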